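`N(NC(=O)c1cc2ccccc2cc1[O-])C(=O)c1ccc2[nH]c(nc2c1)-c1ccc([N+:5]([O-:8])=O)s1.[CH3:4][Br:1]`

A: Take the bonds to be made and broken, O8-C4 and C4-Br1, in this reaction: `N(NC(=O)c1cc2ccccc2cc1[O-])C(=O)c1ccc2[nH]c(nc2c1)-c1ccc([N+:5]([O-:8])=O)s1.[CH3:4][Br:1]>>[nH]1c(nc2cc(ccc21)C(NNC(=O)c1cc2c(cccc2)cc1[O-])=O)-c1ccc(s1)[N+:5]([O:8][CH3:4])=O.[Br-:1]`

B: Which goes which way?

A: O8-C4 forms and C4-Br1 breaks. As drawn, the step is a halide displacement at carbon by an anion.

B: Read the substrate for me.

A: N5 bears a formal positive charge and O8, bonded to it, a formal negative one. A second oxygen with a formal negative charge sits on the fused rings, and it is unchanged in the product. In the product O8 carries the methyl carbon C4, and Br1 has left as bromide.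

B: How high is the barrier of this step, and does the number change with the kind of energy or with the zero of the count?

A: One convention is needed here: the measure is gas-phase electronic energy, from the isolated molecules, unless said otherwise. Energies and structures are those of OrbMol v2, a neural network potential. In that setting this step has a 32.6 kcal/mol barrier above the isolated molecules, in electronic energy. The path was followed from a single initial conformer.

B: What treatment do the soft vibrations get?

A: Each vibration's entropy is placed between that of a harmonic oscillator and that of a free rotor, the softer the vibration the closer to the rotor, while zero-point energy and enthalpy stay harmonic. With that treatment this step has a 44.8 kcal/mol barrier above the separate molecules, in free energy (298 K and 1 atm, low modes treated after Grimme). Put as a shift, the barrier counted from the separate molecules grows by 12.2 kcal/mol once free energy takes the place of electronic energy.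

B: Which other zero does the count have?

A: The saddle point is the same one, and the step now has a 35.7 kcal/mol barrier above the partners' complex, in electronic energy. Between the two zeros, the electronic barrier is 3.1 kcal/mol higher from the complex of the two partners than from the separated molecules.

B: And that second zero in free energy?

A: There the step has a 37.6 kcal/mol barrier above the two partners' complex, in free energy. The potential imitates ωB97M-V with def2-TZVPD.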